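Let us begin with what we can read off the board. One partner is `[O:5]=[C:3]=[CH:2][C:8](=[O:4])c1cc(F)cc(F)c1`, a ketene whose carbon C2 carries an acyl group: C3 is the ketene carbon, double-bonded to O5, and C8 is the carbonyl carbon, double-bonded to O4. The other partner is `[CH:6]#[C:1]OC`, with a methoxy group on C1 and a hydrogen on C6. Drawn out, the reaction is `Fc1cc(F)cc([C:8]([CH:2]=[C:3]=[O:5])=[O:4])c1.CO[C:1]#[CH:6]>>CO[c:1]1[o:4][c:8](-c2cc(F)cc(F)c2)[cH:2][c:3](=[O:5])[cH:6]1`. We see two new bonds, O4-C1 and C3-C6, and they close a ring through O4, C8, C2, C3, C6 and C1.

Now the one change. The 3,5-difluorophenyl group on C8 gives way to a pentafluorophenyl group, in `[O:5]=[C:3]=[CH:2][C:8](=[O:4])c1c(F)c(F)c(F)c(F)c1F`, and the alkyne stays as it is. The varied group sits on C8, an atom that makes no new bond itself, and C8 is bonded to O4, which does.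

From the structures the forecaster reasoned that electron density would run from the alkyne into the ketene partner. It reasoned that the barrier would fall as that partner became a better acceptor. The forecaster thought the five fluorines of the pentafluorophenyl group would withdraw more strongly than the 3,5-difluorophenyl group. The forecaster concluded that the pentafluorophenyl member would have the lower barrier, and it guessed a definite size for the gap.

What follows is electronic energy at ωB97M-V/def2-TZVP on geometries from B3LYP-D3(BJ)/def2-SVP in the gas phase wherever nothing else is named, with each barrier counted from the separated molecules. The blind forecast that the pentafluorophenyl member would have the lower barrier holds: the barrier in electronic energy above the separated molecules at ωB97M-V/def2-TZVP//B3LYP-D3(BJ)/def2-SVP in the gas phase for the pentafluorophenyl member, 7.7 kcal/mol, is lower than that for the 3,5-difluorophenyl member, 8.9 kcal/mol. As for the size of the gap, the blind forecast of 1.5 kcal/mol for the gap by which the pentafluorophenyl member would lie below the other, both barriers taken in electronic energy above the separated molecules at ωB97M-V/def2-TZVP//B3LYP-D3(BJ)/def2-SVP in the gas phase, came out 0.3 kcal/mol too large, which counts as a hit. From one member to the other, the barrier in electronic energy above the separated molecules at ωB97M-V/def2-TZVP//B3LYP-D3(BJ)/def2-SVP in the gas phase of the 3,5-difluorophenyl member lies 1.2 kcal/mol above that of the pentafluorophenyl member.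

Now we look at the two saddle points. Bond orders are Wiberg bond orders in the IAO basis, at B3LYP-D3(BJ)/def2-SVP. The transition state is early in both members. We ask about the new bonds one at a time: O4-C1, whose oxygen is bonded to C8, and then C3-C6. The two members are about the same in the mean share of their change in bond order that the two forming bonds have made, the share of its change in bond order that O4-C1 has made, the share of its change in bond order that C3-C6 has made and the synchronicity, all at the transition state. Now each member on its own terms. C3-C6 is further along than O4-C1 at the transition state of the pentafluorophenyl member. Turning to the other member, at the transition state of the 3,5-difluorophenyl member, O4-C1 is less advanced than C3-C6.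

The step ends at the ring products, `CO[c:1]1[cH:6][c:3](=[O:5])[cH:2][c:8](-c2cc(F)cc(F)c2)[o:4]1` and `CO[c:1]1[cH:6][c:3](=[O:5])[cH:2][c:8](-c2c(F)c(F)c(F)c(F)c2F)[o:4]1`, in which O5 stays on C3 as a carbonyl oxygen and the methoxy group stays on C1. The reaction energy in electronic energy between the separate, relaxed molecules of the two sides at ωB97M-V/def2-TZVP//B3LYP-D3(BJ)/def2-SVP in the gas phase for the pentafluorophenyl member, -71.3 kcal/mol, and that for the 3,5-difluorophenyl member, -70.9 kcal/mol, are about the same. Last, the two barriers once more. The barrier in electronic energy above the separated molecules at B3LYP-D3(BJ)/def2-SVP in the gas phase for the pentafluorophenyl member, 1.2 kcal/mol, is lower than that for the 3,5-difluorophenyl member, 2.5 kcal/mol.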